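`COC(=O)[N:4]=[N+:1]=[N-:8].C[CH:6]=[CH2:9]>>COC(=O)[N:4]1[N:1]=[N:8][C@H:6](C)[CH2:9]1`

`COC(=O)[N:4]=[N+:1]=[N-:8].NC(=O)[CH:6]=[CH2:9]>>COC(=O)[N:4]1[N:1]=[N:8][C@@H:6](C(N)=O)[CH2:9]1`

Read from left to right, both reactions drawn here are of one class: each is a 1,3-dipolar cycloaddition of an azide to an alkene.

Same in both: the azide, a chain running N4, N1, N8, with a formal plus charge on N1 and a formal minus charge on N8. N4 carries a methoxycarbonyl group through its carbonyl carbon, and that group stays as it is. Same too is the alkene core: a double bond C9-C6, where C9 is the bare methylene end and C6 carries the substituent. Two bonds form in each reaction: N4-C9 and N8-C6. No bond is drawn as breaking. N4-N1 drops to a single bond, and C9-C6 drops to a single bond.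

The methyl member's alkene is propene, with a methyl group on C6. The carbamoyl member's alkene is acrylamide, with a carbamoyl group on C6, attached through its carbonyl carbon. That is the one change, and it sits directly on a reacting atom: C6 is the carbon that takes on N8. The products are neutral five-membered triazoline rings made of N4, N1, N8, C6 and C9. N4 keeps the methoxycarbonyl group, N1 and N8 are joined by a double bond, C9 is a ring methylene, and C6 holds the varied group.

The kind of energy and the level stay the same throughout: electronic energy, at B3LYP-D3(BJ)/def2-SVP; at 1.0 kcal/mol or less a gap counts as too close to call; both members' barriers are counted from the separated molecules; the geometries come from the gas phase for both media.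

The barriers in the gas phase are 13.9 kcal/mol for the methyl member and 10.4 kcal/mol for the carbamoyl member; the gap is 3.5 kcal/mol, and the lower barrier is the carbamoyl member's.

In a conductor-like polarizable continuum model of toluene, the methyl member has a barrier of 14.3 kcal/mol and the carbamoyl member one of 11.6 kcal/mol; between the two lies a gap of 2.7 kcal/mol, the carbamoyl member being the lower.

The methyl member's barrier moves by +0.4 kcal/mol from the gas phase to the conductor-like model of toluene, the carbamoyl member's by +1.2 kcal/mol; the gap, the carbamoyl member's barrier less the methyl member's, goes from -3.5 kcal/mol to -2.7 kcal/mol: a move of 0.8 kcal/mol.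

For the 490 pairs counted in this class, which 505 reactions make up, 0.8 kcal/mol is the median size of a barrier's move and 0.3 kcal/mol that of a gap's; eight of ten gaps move by 0.6 kcal/mol or less; counted over the 278 pairs whose gap is called in the gas phase: the same order in the conductor-like model of toluene in 253, the other order in none, too close to call in 25; this pair is one of those counted.

With a further pair of the class in view, the gap in the conductor-like model of toluene is estimated as the gap in the gas phase, plus or minus 0.6 kcal/mol in eight cases of ten; a single barrier is another matter: its median move, 0.8 kcal/mol, is at least twice the gap's, 0.3 kcal/mol; these numbers are on the change of medium alone, not on how true the continuum model is.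

The gap of this pair moves by 0.8 kcal/mol, which lies beyond the 0.6 kcal/mol of eight in ten; the pair's order holds: the carbamoyl member has the lower barrier in the gas phase and in the conductor-like model of toluene.

How often such an estimate holds was counted on some computed cases of the class; for further cases it may hold less often.

Outside that comparison, on the same geometries, the more reliable ωB97M-V/def2-TZVP gives gas-phase barriers of 21.1 kcal/mol for the methyl member and 17.5 kcal/mol for the carbamoyl member.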